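`Clc1ccc([N+:8](=[CH2:1])[CH-:2]/[CH:9]=[CH:7]\[CH3:5])cc1`

Take the groups around the reacting atoms as you find them: a para-chlorophenyl group on N8, a methylene carbon C1 doubly bonded to that same nitrogen, and a methyl carbon C5 at the far end of the chain: `Clc1ccc([N+:8](=[CH2:1])[CH-:2]/[CH:9]=[CH:7]\[CH3:5])cc1>>Clc1ccc([N:8]([CH3:1])/[CH:2]=[CH:9]\[CH:7]=[CH2:5])cc1`.

The step drawn here, read from left to right, is a [1,6] shift of hydrogen from a methyl group, cis to the dipole on the far carbon of the vinyl group, to the methylene end of a vinyl azomethine ylide, giving an N-methyl-1-aminodiene.

What is the reactant, then? N8 carries the formal positive charge and has three neighbours: the ring, C1 and C2. C2 bears one hydrogen and the formal negative charge, and it is joined to C9. C9 is doubly bonded to C7, and C7 holds C5, one of whose three hydrogens is H5.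

And the product? It is an uncharged molecule: N8 now bears the ring, a methyl group at C1, and a diene chain that ends in the methylene carbon C5.

Which bonds must change to connect the two sides? H5-C1 forms and H5-C5 breaks, as H5 passes from C5 to C1. N8-C1 drops to a single bond. C9-C2 rises to a double bond. C7-C9 drops to a single bond. C5-C7 rises to a double bond.

Both levels are run on one set of geometries, from B3LYP-D3(BJ)/def2-SVP; reaction energies are differences between the reactant and the product, each at its lowest located minimum; all energies are electronic energies in the gas phase.

This step's reaction energy reads -25.4 kcal/mol at B3LYP-D3(BJ)/def2-SVP and -29.5 kcal/mol at ωB97M-V/def2-TZVP; the shift is -4.1 kcal/mol.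

In this class, with 127 steps counted, the median shift is -4.5 kcal/mol and eight of ten fall between -5.7 kcal/mol and -3.3 kcal/mol; this step is among those counted and lies inside that span.

Given a further step of the class, the estimate of the reaction energy at ωB97M-V/def2-TZVP is the value at B3LYP-D3(BJ)/def2-SVP less 4.5 kcal/mol, allowing 1.2 kcal/mol, that span's farthest reach from its median; the margin tells how well the one level can stand in for the other in this class, not how accurate either is.

For this step the rule yields -25.4 kcal/mol less 4.5 kcal/mol, that is -29.9 kcal/mol; the value computed at ωB97M-V/def2-TZVP is -29.5 kcal/mol; the difference, 0.4 kcal/mol, is inside the margin; the rule aside, 4.1 kcal/mol separates the value at B3LYP-D3(BJ)/def2-SVP from the value at ωB97M-V/def2-TZVP.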